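The bonds that have to be made and broken are named by the labels of the reaction `CO[C:1](C)=[CH2:6].[H]/N=[CH:4]/[NH2:3]>>[H]/N=[CH:4]/[CH2:6][C:1](C)(OC)[NH2:3]`. A carbon-carbon bond forms, a carbon-nitrogen bond forms, a carbon-nitrogen bond breaks and a carbon-carbon double bond becomes a single bond: this step and the other members of its class, steps that start from two molecules, taken from a public data set and computed anew, share this pattern of bonds. Of a structure only the changing bonds, and which of them have an atom in common, decide on membership; 10 non-hydrogen atoms is the largest member's size. One partner is an enol ether: its C1 carries a methoxy group and a methyl group and is joined by a double bond to the terminal methylene carbon C6. The other partner is formamidine, in which C4 bears one hydrogen, the amino nitrogen N3 and a doubly bonded imine nitrogen that carries a hydrogen of its own. Between these two molecules, C6-C4 forms, joining the methylene end of the enol ether to the amidine carbon. C1-N3 forms, joining the amino nitrogen to the oxygen-bearing carbon. N3-C4 breaks, which takes the amino group off the amidine carbon, and C1-C6 drops to a single bond. At the saddle point the reacting atoms C1, C6, C4 and N3 form a ring of four atoms. In the product, C1 bears N3 as an amino group beside its methoxy and methyl groups, and the imine carbon C4 bears the methylene carbon C6 in place of N3. On geometries from B3LYP-D3(BJ)/def2-SVP throughout: electronic energies in the gas phase, with barriers from the separated molecules. This step's barrier is 59.5 kcal/mol at M06-2X/def2-TZVP and 58.7 kcal/mol at ωB97M-V/def2-TZVP: it moves by -0.8 kcal/mol. In its class, 217 steps computed alike, the same change comes to -0.9 kcal/mol in the median and to between -2.0 kcal/mol and +0.2 kcal/mol in eight of ten: this step lies inside that span. The class moves by -0.9 kcal/mol in the median, by less than its allowance; on a single step the median may help or not; the barrier at ωB97M-V/def2-TZVP of a next step computed alike is estimated by its barrier at M06-2X/def2-TZVP with the class's median added, give or take 1.1 kcal/mol: the sum lay that near in eight of ten or more of the steps counted. Left as it stands, this step's 59.5 kcal/mol at M06-2X/def2-TZVP lies 0.8 kcal/mol from its barrier at ωB97M-V/def2-TZVP; with the median added the sum reads 58.6 kcal/mol and misses by 0.1 kcal/mol: within the allowance. This step is one of the 217 steps counted.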